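Begin at the reactant end of the path, with the four-membered ring closed and every bond as drawn. Here is the reaction, with labels on the atoms that take part: `C[C@:9]1(C2OCCO2)[CH2:3][CH:1]=[N:8]1>>C/[C:9](C1OCCO1)=[N:8]/[CH:1]=[CH2:3]`. Read the left side with me. The ring holds four atoms: C9, C3, C1 and N8. C3 is a methylene carbon, and C1 and N8 share the ring's double bond. C9 carries a methyl group and a five-membered ring with two oxygen atoms, and with C3 and N8 as its other two neighbours it is drawn as a stereocentre.

Now read the right side. The four-membered ring is gone, and you have an open chain of C3, C1, N8 and C9 with two double bonds in it. The methyl group and the oxygen ring stay on C9 on both sides of the arrow. You can read the changes straight off the drawing. C3-C9 breaks. C3-C1 rises to a double bond. N8-C9 rises to a double bond. C1-N8 drops to a single bond. One bond breaks, and the ring's other three bonds change their drawn order.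

The step drawn here, read from left to right, is a four-electron ring opening of a 1-azetine.

Now for the numbers: what follows is electronic energy at B3LYP-D3(BJ)/def2-SVP in the gas phase, with each barrier counted from the minimum at the reactant end of the path, wherever nothing else is named. As for the bonds, the bond orders are of Wiberg's kind, in the IAO basis and the charges are IAO charges. Keep your eye on C3-C9, the bond that breaks. At 5% of the stretch of the path in which the bonds change, the electronic energy at B3LYP-D3(BJ)/def2-SVP in the gas phase is 13.3 kcal/mol above the minimum at the reactant end of the path, with C3-C9 at 1.76 Å (bond order 0.90).

Where does the transition state lie? The transition state is reached at 46% of the stretch of the path in which the bonds change. How high is the climb to it? You get a barrier of 32.4 kcal/mol at B3LYP-D3(BJ)/def2-SVP in the gas phase, in electronic energy, above the minimum at the reactant end of the path. Right beside it stands a barrier of 35.4 kcal/mol at ωB97M-V/def2-TZVP//B3LYP-D3(BJ)/def2-SVP in the gas phase, in electronic energy, above the minimum at the reactant end of the path.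

How should you class that transition state: early, central or late? Early or late is judged here by the bond order: the breaking bond has come 49% of its way at the transition state (early under 40%, late over 60%), which makes it central; the place on the way, in per cent of the stretch, is a second measure. And where does C3-C9 pass the midpoint of its change? C3-C9 has made half of its change by 47% of the stretch of the path in which the bonds change. Take the path as a whole: along the path the bonds change in one stage.

Now go on along the path and look at C3-C9 once more. At 98% of the stretch of the path in which the bonds change, the electronic energy at B3LYP-D3(BJ)/def2-SVP in the gas phase is 14.6 kcal/mol above the minimum at the reactant end of the path, with C3-C9 at 2.56 Å (bond order 0.11). From the point at 98% of that stretch the energy has 21.7 kcal/mol yet to fall to the minimum at the product end of the path. The step as drawn comes out with a -7.1 kcal/mol reaction energy at B3LYP-D3(BJ)/def2-SVP in the gas phase, in electronic energy, between the minima at the two ends of the path.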